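A: How high is the barrier for this gold step?

B: Take the drawing first. `[Au+:5]<-1(<-[C:1]2N(c3c(C)cccc3C)C=CN2c2c(cccc2C)C)<-[C:3](C)#[C:4]1c1c(c(c(OC)c(c1O)-c1n[nH]c(c1)-c1ccccc1)OC)[O:2]C>>[Au:5]([c:4]1c2c(c(OC)c(OC)c(c2O)-c2n[nH]c(c2)-c2ccccc2)[o+:2]([c:3]1C)C)<-[C:1]1N(c2c(cccc2C)C)C=CN1c1c(cccc1C)C`

A: Behind geometries and energies stands a neural network potential named OrbMol v2.

B: What sits on the metal?

A: At the start Au5 holds a dixylyl imidazolylidene carbene. The alkyne C3-C4 also sits side-on at Au5. C3 bears a methyl group and C4 an aryl ring. That ring carries the methoxy oxygen O2 on the carbon next to the one bonded to C4, and it also bears a hydroxyl group, two further methoxy groups and a pyrazole with a phenyl substituent.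

B: What happens here is the closure of a five-membered ring by a neighbouring heteroatom on a gold-bound alkyne.

A: In the drawing C3-O2 forms while Au5-C3 breaks. In the final drawing O2 sits in a benzofuran ring, keeps its methyl group and bears a plus sign, while Au5 holds C4.

B: What charge does the whole complex carry?

A: The system is a cation with one charge, taken without a counterion.

B: How far has O2 come, and does Au5 let go of C3 entirely?

A: C3-O2 is 1.89 Å in the transition state and 1.55 Å at the end. Au5-C3 is 2.24 Å at the start, 2.91 Å in the transition state and 3.03 Å at the end.

B: What happens at C4?

A: Au5-C4 reads 2.07 Å at the saddle, against 2.25 Å at the start and 2.05 Å at the end. C4-C3 is 1.28 Å at the saddle point, against 1.22 Å at the start and 1.32 Å at the end.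

B: And the angles around that atom and the metal?

A: The angle Au5-C4-C3 goes from 74° through 118° in the transition state to 127°. The angle C1-Au5-C4 is 179° both at the transition state and at the end.

B: Now, the energies?

A: OrbMol v2 was fitted to ωB97M-V/def2-TZVPD, and a small network taught at that level on similar steps corrected the electronic energies. 

B: Zero-point energy is left out of the electronic energies.

A: Barriers count from the first minimum, as gas-phase electronic energy.

B: This step carries a barrier of 18.6 kcal/mol. The barrier belongs to a single initial conformer.

A: Where does the final form lie?

B: Counted from the start, the final form is 15.7 kcal/mol higher. The profile gives 2.9 kcal/mol for the reverse step.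

A: Does that final form hold?

B: With zero-point energy the reverse barrier lies under one kcal/mol. One barrier of the step, forward or back, is near the error of the method.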